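I start with what is drawn. `C[C:11]1=[CH:8][CH2:1][C:3](c2ccccc2F)=[CH:9][CH2:5]1>>C[c:11]1[cH:8][cH:1][c:3](-c2ccccc2F)[cH:9][cH:5]1.[H][H]` The ring has six members. A methyl group sits on C11. A fluorophenyl group sits on C3. C1 is bonded to C3 and C8, and C5 is bonded to C9 and C11. C1 therefore stands next to the aryl-bearing carbon, and C5 stands next to the methyl-bearing carbon. Neither group sits on a carbon that gives up a hydrogen. I read the changes off the labels: H1-C1 breaks, C5-H5 breaks, and H1-H5 forms. The step drawn here, read from left to right, is a loss of dihydrogen from a cyclohexa-1,4-diene to an arene.

Now the expectations from the structures alone. The forecaster reasoned that the two hydrogens would leave in a single stage with one transition state. It assumed that nothing would accumulate as an intermediate. The forecaster argued that both carbon-hydrogen bonds would have to stretch before the new contact paid back. It judged that the substituents would act on those bonds only indirectly, so the barrier should stay close to that of the parent diene. The aryl group was mistakenly thought to delocalize whatever builds at C1, which in fact can spread to C9 and C11 but not to C3 or its aryl group; on that premise, H1-C1 should stretch slightly ahead of C5-H5. The methyl group next to C5 would offer only weak help. The forecaster concluded that the reaction would be exothermic but not strongly enough to shift the transition state early, so it should sit centrally.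

I turn to the calculation and fix the terms. Barriers are counted from the minimum at the reactant end of the path; unless something else is named they are given in electronic energy, in the gas phase, at B3LYP-D3(BJ)/def2-SVP. By bond order is meant the Wiberg bond order in the IAO basis, by charge the IAO charge.

I watch three bonds: H1-H5, H1-C1 and C5-H5. At 1% of the stretch of the path in which the bonds change the electronic energy at B3LYP-D3(BJ)/def2-SVP in the gas phase is 20.5 kcal/mol above the minimum at the reactant end of the path, with H1-H5 at 1.62 Å (bond order 0.04), H1-C1 at 1.15 Å (0.87), C5-H5 at 1.15 Å (0.86).

Where does the transition state lie? The transition state lies at 35% of the stretch of the path in which the bonds change.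

How high is the climb? Here it comes out as a 46.1 kcal/mol barrier in electronic energy above the minimum at the reactant end of the path at B3LYP-D3(BJ)/def2-SVP in the gas phase. Beside it stands a 50.1 kcal/mol barrier in electronic energy above the minimum at the reactant end of the path at ωB97M-V/def2-TZVP//B3LYP-D3(BJ)/def2-SVP in the gas phase. On the height, the blind forecast of 42.0 kcal/mol for the barrier in electronic energy above the minimum at the reactant end of the path at B3LYP-D3(BJ)/def2-SVP in the gas phase lies 4.1 kcal/mol under the calculated value.

What is the sequence of H1-C1 and C5-H5 along the path? The blind forecast that H1-C1 would change before C5-H5 along the path does not hold: along the path C5-H5 and H1-C1 change together. I commit to that and check the saddle point. C5-H5 and H1-C1 are about equally far along at the transition state. Next I take each bond in turn. H1-C1 reaches half of its change at 35% of the stretch of the path in which the bonds change. C5-H5 reaches half of its change at 35% of that stretch.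

As for its place on the path, the blind forecast that the transition state would be central holds: judged by how far the bond changes have come, the transition state is central. The forecast that the path would run in one stage holds: along the path the bonds change in one stage.

I return to the same three bonds, H1-H5, H1-C1 and C5-H5. At 95% of the stretch of the path in which the bonds change the electronic energy at B3LYP-D3(BJ)/def2-SVP in the gas phase is 22.4 kcal/mol above the minimum at the reactant end of the path, with H1-H5 at 0.77 Å (bond order 0.93), H1-C1 at 2.09 Å (0.05), C5-H5 at 2.10 Å (0.05).

The point at 95% of that stretch is not the path's end: its energy stands 24.3 kcal/mol above the minimum at the product end of the path. The calculation gives a reaction energy in electronic energy between the minima at the two ends of the path at B3LYP-D3(BJ)/def2-SVP in the gas phase that comes to -1.9 kcal/mol.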